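In the reaction `C[C:4](F)=[C:1]=O.CC(C)[CH:2]=[O:3]>>CC(C)[C@@H:2]1[C@:4](C)(F)[C:1](=O)[O:3]1`, a methyl group and a fluorine sit on C4 of the ketene, C1 next to it carries only its oxygen besides C4, and an isopropyl group and a hydrogen sit on C2 of the aldehyde. The step drawn here, read from left to right, is a [2+2] cycloaddition of a ketene with a carbonyl compound to a beta-lactone. The ketene `C[C:4](F)=[C:1]=O` is a chain of three atoms joined by two double bonds: C4, then C1, then the terminal oxygen. C4 is the substituted end of that chain, and C1 is its central carbon, bonded to two atoms alone. The oxygen on C1 carries no label and takes part in none of the bonds that change. The aldehyde `CC(C)[CH:2]=[O:3]` has its double bond between C2 and O3. The branching carbon of the isopropyl group is attached directly to C2, and O3 carries nothing beyond its bond to C2. Two bonds form between the two molecules. C4-C2 forms between the substituted end of the ketene and the carbonyl carbon of the aldehyde. C1-O3 forms between the central carbon of the ketene and the aldehyde oxygen. Each molecule gives up one double bond in the same step: C4-C1 drops to a single bond, and C2-O3 drops to a single bond. The product `CC(C)[C@@H:2]1[C@:4](C)(F)[C:1](=O)[O:3]1` holds a new four-membered ring, with C1, C4, C2 and O3 in that order around it. C1 now bears O3 and its carbonyl oxygen, and C4 and C2 are drawn with defined configuration. B3LYP-D3(BJ)/def2-SVP, gas phase, for energies, geometries and harmonic frequencies alike; in this class two molecules meet at the saddle point, and both barriers count from the separated molecules. Vibrations keep half a quantum each even at absolute zero: the zero-point energy; its change on the way to the saddle point goes into the barrier. 12.3 kcal/mol in electronic energy, 13.8 kcal/mol with zero-point energy: a correction of +1.5 kcal/mol. In the 380 reactions counted for this class the median correction is +1.6 kcal/mol, four in five from +1.2 kcal/mol to +1.9 kcal/mol. Among these reactions a correction of +1.6 kcal/mol brought the electronic barrier to the one with zero-point energy, within a margin of 0.4 kcal/mol, in at least four cases in five. Here: 13.9 kcal/mol by the sum, 13.8 kcal/mol by the calculation: 0.1 kcal/mol apart, inside the margin.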